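How high is the barrier to turning the amide bond of this benzamide? The molecule is drawn here: `c1(-c2ccccc2)ccn2c(n[c:5](n2)[NH:1][C:3]([c:6]2[cH:7]cc(cc2Cl)F)=[O:2])c1`. The moving part is C3-N1, the bond between the carbonyl carbon and the amide nitrogen. The step is a rotation about the carbon-nitrogen bond of an N-aryl amide. N1 carries H1 and, at C5, the fused triazole ring; C3 carries O2 and, through C6, a phenyl ring bearing chlorine and fluorine. OrbMol v2 (a neural network potential) supplied both geometries and energies.

The forecaster began from the partial double-bond character of the moving bond, since turning it breaks the donation from the N1 lone pair into the carbonyl. That donation seemed already weakened, because N1 also feeds the electron-poor fused triazole ring through C5 and the carbonyl carries a twisted, electron-withdrawing aryl group (this second reason is mistaken, as that group's twist and electron withdrawal both strengthen the donation), and the barrier was therefore placed somewhat below that of a simple anilide. The start was read as the usual trans arrangement, with the ring systems far apart, yet not an ideal one, because C5 is flanked by ring nitrogens and a coplanar heteroaryl must bring a nitrogen lone pair near O2. The end form, with the triazole ring beside the aryl group at C6, looked higher, though by less than usual, as the ortho chlorine forces that aryl ring out of plane and face-to-edge contact between the rings may help. At the saddle point, the forecaster reasoned, N1 would lose its conjugation with the carbonyl and pyramidalise, and the axis would lengthen.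

The forecast can now be set against the calculation, which followed the turn from the drawn start to the drawn end. C5 and H1 trade places: C5 is on the side of O2 before the turn, H1 after the turn. The energies come next. Gas-phase electronic energy is meant, counted from the starting minimum, if nothing else is said. The computation finds a climb of 12.1 kcal/mol in electronic energy to the saddle point and a barrier of 12.0 kcal/mol in free energy at 298 K, Grimme's treatment of low modes. The path began from a single starting conformer. For the barrier in electronic energy the forecast was 15.0 kcal/mol, 2.9 kcal/mol too high. Counted from the start, the final form is 2.0 kcal/mol lower in electronic energy. The free energy of the step at 298 K comes to -1.8 kcal/mol. The guess for the end minus the start in electronic energy, 2.5 kcal/mol, came out 4.5 kcal/mol too high.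

The geometry completes the account. C3-N1 is 1.45 Å in the transition state, against 1.37 Å before the turn and 1.38 Å after the turn. On the axis at the transition state the forecaster offered 1.44 Å, which is 0.01 Å too short. The angle sum at N1 reads about 345° in the transition structure, against 360° before the turn and 360° after the turn. At the saddle point the dihedral angle O2-C3-N1-H1 comes to 75°; it is about -175° before the turn and about 10° after the turn. The torsion angle O2-C3-N1-C5 is about 5° before the turn, -60° in the transition structure and about -175° after the turn. N1-C5 turns as well on the way. At the saddle point C5 and H1 straddle the carbonyl plane and lean toward O2. Just one of the two paths over the top was calculated. The aryl side was followed as well. At the saddle point C3-C6 stands at 1.49 Å; it is 1.51 Å before the turn and 1.50 Å after the turn. Before the turn the tilt about C3-C6, counted from flat, is about 45°, at the saddle point about 45°, after the turn about 60°. The potential approximates ωB97M-V with def2-TZVPD.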